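A: In `O=[C:4]1[CH2:3]/[C:9](=C/Cc2ccccc2)[O:8]1>>O=[C:4]=[CH2:3].C(Cc1ccccc1)=[C:9]=[O:8]`, C3-C9 and C4-O8 have to break, and no bond forms between atoms that were apart.

B: And the bonds that stay?

A: C3-C4 rises to a double bond, and O8-C9 rises to a double bond. The four-membered ring of the reactant opens into two molecules, `C=C=O` and `O=C=CCc1ccccc1`.

B: What do we call it?

A: As drawn, from left to right, this step is a [2+2] cycloreversion of a 4-alkylidene beta-lactone to two ketenes.

B: Which number is its barrier, then? And how far does that number move when the kind of energy or the level changes?

A: We need a convention. What follows is electronic energy at ωB97M-V/def2-TZVP on geometries from B3LYP-D3(BJ)/def2-SVP in the gas phase wherever nothing else is named, with each barrier counted from the reactant at its lowest located minimum. On that footing the step has a barrier of 49.8 kcal/mol in electronic energy above the reactant at its lowest located minimum at ωB97M-V/def2-TZVP//B3LYP-D3(BJ)/def2-SVP in the gas phase.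

B: Now bring in the zero-point energy. Where does the saddle point stand?

A: The calculation arrives at a barrier of 47.0 kcal/mol in electronic energy with zero-point energy above the reactant at its lowest located minimum at ωB97M-V/def2-TZVP//B3LYP-D3(BJ)/def2-SVP in the gas phase.

B: Enthalpy?

A: That kind of energy gives a barrier of 47.3 kcal/mol in enthalpy above the reactant at its lowest located minimum at ωB97M-V/def2-TZVP//B3LYP-D3(BJ)/def2-SVP in the gas phase.

B: And free energy, with every mode harmonic?

A: Here the step shows a barrier of 47.0 kcal/mol in free energy (harmonic, 1 atm) above the reactant at its lowest located minimum at ωB97M-V/def2-TZVP//B3LYP-D3(BJ)/def2-SVP in the gas phase.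

B: What does the treatment of low modes after Grimme do?

A: It gives each vibration an entropy between that of a harmonic oscillator and that of a free rotor, the softer the vibration the closer to the rotor, and it keeps zero-point energy and enthalpy harmonic. With it the step has a barrier of 47.0 kcal/mol in free energy (low modes after Grimme, 1 atm) above the reactant at its lowest located minimum at ωB97M-V/def2-TZVP//B3LYP-D3(BJ)/def2-SVP in the gas phase.

B: And the standard state?

A: Harmonic modes then give a barrier of 47.0 kcal/mol in free energy (harmonic, 1 M) above the reactant at its lowest located minimum at ωB97M-V/def2-TZVP//B3LYP-D3(BJ)/def2-SVP in the gas phase. The Grimme treatment gives a barrier of 47.0 kcal/mol in free energy (low modes after Grimme, 1 M) above the reactant at its lowest located minimum at ωB97M-V/def2-TZVP//B3LYP-D3(BJ)/def2-SVP in the gas phase.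

B: Keep the geometries. What do other levels give?

A: With the saddle point and the minima on both sides kept as optimised at B3LYP-D3(BJ)/def2-SVP, the barrier in electronic energy above the reactant at its lowest located minimum in the gas phase comes to 48.3 kcal/mol at B3LYP-D3(BJ)/def2-SVP, 50.0 kcal/mol at B3LYP/6-31G(d), 49.4 kcal/mol at M06-2X/def2-TZVP, 52.7 kcal/mol at PBE0-D3(BJ)/def2-SVP and 49.8 kcal/mol at ωB97M-V/def2-TZVP.

B: And each one against the level of the geometries?

A: Taking them one at a time, set against B3LYP-D3(BJ)/def2-SVP, B3LYP/6-31G(d)//B3LYP-D3(BJ)/def2-SVP raises the barrier, counted from the reactant at its lowest located minimum, by 1.7 kcal/mol, both in electronic energy in the gas phase. Then, set against B3LYP-D3(BJ)/def2-SVP, M06-2X/def2-TZVP//B3LYP-D3(BJ)/def2-SVP raises the barrier, counted from the reactant at its lowest located minimum, by 1.1 kcal/mol, both in electronic energy in the gas phase. And set against B3LYP-D3(BJ)/def2-SVP, PBE0-D3(BJ)/def2-SVP//B3LYP-D3(BJ)/def2-SVP raises the barrier, counted from the reactant at its lowest located minimum, by 4.4 kcal/mol, both in electronic energy in the gas phase.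

B: Where does the step lead?

A: The step has a reaction energy in electronic energy between the minima at the two ends of the path at B3LYP-D3(BJ)/def2-SVP in the gas phase that comes to 26.8 kcal/mol. It shows a reaction energy in electronic energy between the minima at the two ends of the path at ωB97M-V/def2-TZVP//B3LYP-D3(BJ)/def2-SVP in the gas phase that comes to 27.3 kcal/mol.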